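Question: what happens in the step `COC(=O)[C:7]1=[CH:8][C@@H:9]2[C@@H](Cl)[C@H](C)[C@H:1]1[O:6][C:2]2=O>>COC(=O)[C:7]1=[CH:1][C@@H](C)[C@H](Cl)[CH:9]=[CH:8]1.O=[C:2]=[O:6]`, and what does its barrier come to?

The step drawn here, read from left to right, is a retro-Diels-Alder loss of carbon dioxide from the bicyclic adduct of a 2-pyrone and an alkene.

Answer: the reacting atoms C1 and C9 are the two bridgehead carbons of the reactant, and each bears one hydrogen. C1 carries the ring oxygen O6 of the lactone, and C9 carries the lactone carbon C2, which also bears a carbonyl oxygen. O6 and C2 are joined to each other and make up a two-atom bridge between C1 and C9. A second two-atom bridge is the alkene unit: C7, bonded to C1, bears the methyl ester group and has a double bond to C8, which bears one hydrogen and is bonded to C9. The third bridge consists of two saturated carbons, the one bonded to C1 bearing a methyl group and the one bonded to C9 bearing a chlorine atom.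

C9-C2 breaks and C1-O6 breaks, which releases the lactone bridge as carbon dioxide. In that molecule O6-C2 rises to a double bond. In the six-membered carbocycle, C8-C7 drops to a single bond, while C9-C8 rises to a double bond and C7-C1 rises to a double bond. The new ring is a cyclohexadiene, with the methyl ester group on C7, and C1 and C9 are now alkene carbons with one hydrogen each.

On geometries from B3LYP-D3(BJ)/def2-SVP throughout: electronic energies in the gas phase, with barriers from the reactant at its lowest located minimum.

This step's barrier reads 32.5 kcal/mol at B3LYP-D3(BJ)/def2-SVP and 30.0 kcal/mol at B3LYP-D3(BJ)/def2-TZVP, a move by -2.5 kcal/mol.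

Among the 244 steps of its class computed alike the median move is -2.4 kcal/mol; between -3.0 kcal/mol and -1.9 kcal/mol lie eight of ten: this step lies inside that span.

Add the class's median to a barrier at B3LYP-D3(BJ)/def2-SVP: in eight of ten or more of these steps the sum lay within 0.6 kcal/mol of the barrier at B3LYP-D3(BJ)/def2-TZVP; on a next step of the class allow for as much.

Taken as it is, this step's barrier at B3LYP-D3(BJ)/def2-SVP misses the one at B3LYP-D3(BJ)/def2-TZVP by 2.5 kcal/mol; the class's median added gives a sum of 30.1 kcal/mol, 0.1 kcal/mol away: within the allowance.

The 244 steps counted include this step. On the same geometries the more reliable ωB97M-V/def2-TZVP gives this step a barrier of 38.9 kcal/mol.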